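Bonds to make and break in `CC[C:8](C1CC1)=[O+:6][BH-:5](C)C>>CC[C@@H:8](C1CC1)[O:6][B:5](C)C`: H5-C8 forms, B5-H5 breaks. The step drawn here, read from left to right, is a hydride shift from boron to carbon in the Lewis adduct of a borane and a carbonyl compound.

The left side is one species carrying two formal charges, positive on O6 and negative on B5. B5 has four substituents there: H5, O6 and two methyl groups. O6 is double-bonded to C8, and C8 also bears an ethyl group and a cyclopropyl ring, the three-membered ring attached through one of its carbons. H5 passes from B5 to C8. On the right, C8 has four different substituents: the former H5, O6, the ethyl group and the cyclopropyl ring. It is a stereocentre, drawn as one of the two mirror-image forms. C8-O6 drops to a single bond. O6 now links C8 and B5 through two single bonds. B5 has three substituents on the right, O6 and the two methyl groups, and the drawing puts no formal charge on any atom of the product.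

The barriers told here are electronic energies, all at B3LYP-D3(BJ)/def2-SVP; no structure was relaxed in a solvent model: each such model acts on the gas-phase geometries as they are; barriers are heights above the reactant at its lowest located minimum. This step's barrier stands at 14.4 kcal/mol in the gas phase and at 15.4 kcal/mol in a conductor-like polarizable continuum model of toluene; that makes a shift of +1.0 kcal/mol. Looking at all 257 counted steps of this class, the median shift of the barrier is +1.5 kcal/mol; eight of ten lie between +1.1 kcal/mol and +1.9 kcal/mol; this step, itself counted, lies below that span. Should a further step of the class come up, the class's rule gives that step's barrier in the conductor-like model of toluene as the one in the gas phase plus 1.5 kcal/mol; the margin on that is 0.4 kcal/mol (so far does the span reach from its median); such a margin leaves the continuum model's own error aside. This step's barrier by the rule is 14.4 kcal/mol plus 1.5 kcal/mol, which is 15.9 kcal/mol; computed in the conductor-like model of toluene, the barrier is 15.4 kcal/mol; the two lie 0.5 kcal/mol apart, outside the margin; without the 1.5 kcal/mol of the rule the gap is 1.0 kcal/mol.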